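Look at this step with me, class: `C/[C:9](C1CC1)=[S+:8]\[O-:1].CC(=O)[C:3]#[CH:2]>>CC(=O)[C:3]1=[CH:2][C@@:9](C)(C2CC2)[S:8][O:1]1`. The forecaster's first thought on seeing these structures was that the acetyl group on C3 should polarise the triple bond and leave the terminal carbon C2 as the electron-poor end. Before we follow that thought, read the drawing for yourself. As drawn, from left to right, this step is a 1,3-dipolar cycloaddition of a sulfine (a thiocarbonyl oxide) to an alkyne. Partner A is `C/[C:9](=[S+:8]\[O-:1])C1CC1`, which bears O1, S8 and C9, and partner B is `[CH:2]#[C:3]C(C)=O`, which bears C2 and C3. You can see that C9 carries a methyl group and a cyclopropyl group, that S8 stands between C9 and O1, and that the acetyl group stays on C3. In the drawn product, O1, S8, C9, C2 and C3 make up a ring of five atoms. Two bonds form, C9-C2 and O1-C3.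

What can you say from the structures alone? The forecaster reasoned that the methyl and cyclopropyl groups should push electron density into C9. It expected C9 to be the nucleophilic end of the three-atom unit, and it expected that end to attack C2. It mistook O1, a hard donor, for a soft one, and pictured it closing onto C3. The forecaster concluded that C9-C2 should be the shorter of the two forming bonds at the transition state. It thought that the two groups on C9 should resist close approach, and it expected the difference between the two bonds to stay small. It guessed a length for each of them on those grounds.

And how high should the climb be? The forecaster judged sulfines to be modest dipoles and alkynes to be reluctant dipolarophiles. It reasoned that the acetyl group should narrow the frontier gap, and it guessed a figure for the barrier counted from the complex. The forecaster expected a strongly exergonic step. It concluded that the transition state should sit in the central region.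

Now open the calculation, and start with the geometry. The optimised saddle point has C9-C2 at 2.11 Å at the transition state. The forecast of 2.20 Å for C9-C2 is 0.09 Å longer than the calculated value and counts as a hit. Take O1-C3 next: the same structure has O1-C3 at 2.28 Å. The forecast of 2.35 Å for O1-C3 is 0.07 Å longer than the calculated value and counts as a hit. For scale, the finished ring has C9-C2 at 1.51 Å at the product end of the path and O1-C3 at 1.37 Å.

How far have the bonds come in electronic terms? The charges are IAO charges and the bond orders are of Wiberg's kind, in the IAO basis, at B3LYP-D3(BJ)/def2-SVP. The two forming bonds show C9-C2 with a bond order of 0.39 at the transition state and O1-C3 with a bond order of 0.23. Three further bonds carry C2-C3 with a bond order of 2.44, C9-S8 with a bond order of 1.23 and S8-O1 with a bond order of 1.16. Put as progress, C9-C2 has made 39% of its change in bond order, and O1-C3 has made 22% of its change in bond order. On average the two forming bonds stand at 30% of their change in bond order. Which end of the path does this structure stand nearer? The blind forecast that the transition state would be central does not hold: the transition state is early. What about the sequence? Along the path C9-C2 changes before O1-C3, and the path has a single stage. And the charge that passes between the two molecules? Partner A has given up 0.03 e of charge at the transition state, and partner B has taken up 0.03 e of charge at the transition state.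

Now the energies. The level is ωB97M-V/def2-TZVP//B3LYP-D3(BJ)/def2-SVP in the gas phase and the energies are given in free energy (harmonic, 1 atm), unless something else is named; a barrier is counted from the complex of the two partners. Begin with the overall step, which carries a reaction energy in free energy (harmonic, 1 atm) between the minima at the two ends of the path at ωB97M-V/def2-TZVP//B3LYP-D3(BJ)/def2-SVP in the gas phase that comes to -39.1 kcal/mol. Then turn to the frontier orbitals. The gap from the HOMO of partner B to the LUMO of partner A at B3LYP-D3(BJ)/def2-SVP, 5.6 eV, is larger than the gap from the HOMO of partner A to the LUMO of partner B at B3LYP-D3(BJ)/def2-SVP, 4.5 eV. What does it cost to bend the two molecules into their saddle point shapes? The electronic distortion energy of partner A at B3LYP-D3(BJ)/def2-SVP in the gas phase, 16.9 kcal/mol, is larger than that of partner B, 8.7 kcal/mol. Against that cost stands an electronic interaction energy of -16.3 kcal/mol between the two distorted partners at the transition state at B3LYP-D3(BJ)/def2-SVP in the gas phase. The 16.9 kcal/mol of electronic energy to distort partner A, the 8.7 kcal/mol of electronic energy to distort partner B and the electronic interaction energy of -16.3 kcal/mol between them add up to the barrier of 9.3 kcal/mol in electronic energy above the separated molecules at B3LYP-D3(BJ)/def2-SVP in the gas phase. Last comes the climb from the complex, and here the calculation gives a barrier of 28.8 kcal/mol in free energy (harmonic, 1 atm) above the complex of the two partners at ωB97M-V/def2-TZVP//B3LYP-D3(BJ)/def2-SVP in the gas phase. The blind forecast of 20.0 kcal/mol for the barrier in free energy (harmonic, 1 atm) above the complex of the two partners at ωB97M-V/def2-TZVP//B3LYP-D3(BJ)/def2-SVP in the gas phase lies 8.8 kcal/mol under the calculated value.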